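What happens to the bonds in `[H]/N=[C:2]([C:7](C)=[CH:3][CH3:6])\[CH:8]=N\[H]>>C[C:7]([CH:3]=[CH2:6])=[C:2]=N.N=[CH2:8]`, and what does the barrier of this step come to in two kinds of calculation on one set of geometries?

The bonds to make and break come straight off the labels: in this step C8-H6 forms, while C6-H6 and C2-C8 break. What is called its class here: steps of two public data sets, computed anew, whose bonds form, break and change in order between the same elements and in the same pattern as this one's.

Now the molecule itself. The reactant `[H]/N=[C:2](\[CH:8]=N\[H])[C:7](C)=[CH:3][CH3:6]` is a neutral open chain with two imine groups and one carbon-carbon double bond. C2 is the carbon of one imine: its nitrogen bears a hydrogen, and C2 has single bonds to C7 and to C8. C8 is the carbon of the second imine, again with a hydrogen on the nitrogen, and C8 carries one hydrogen of its own. C7 bears an unlabelled methyl group and is doubly bonded to C3. C3 carries one hydrogen and is joined to C6. C6 is the carbon of a second methyl group, and H6 is one of its three hydrogens.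

Three bonds change order as drawn. C6-C3 rises to a double bond. C7-C3 drops to a single bond. C2-C7 rises to a double bond. At the saddle point the reacting atoms H6, C6, C3, C7, C2 and C8 form a ring of six atoms, with H6 passing from C6 to C8.

One molecule gives two. The fragment holding C2 is `[CH2:6]=[CH:3][C:7](C)=[C:2]=N`, a ketenimine with a vinyl group and the methyl group on C7: C2 now bears two double bonds, one to C7 and one to its nitrogen. C8 ends up in methanimine, `C=N`, bearing two hydrogens, the former H6 among them.

Electronic energies in the gas phase, barriers from the minimum at the reactant end of the path; both levels on geometries from B3LYP-D3(BJ)/def2-SVP. 64.3 kcal/mol at B3LYP/def2-SVP, 63.5 kcal/mol at B3LYP-D3(BJ)/def2-SVP: this step's barrier moves by -0.8 kcal/mol between the two. That move has a median of -1.1 kcal/mol in its class (30 steps computed alike) and runs from -1.5 kcal/mol to -0.6 kcal/mol in eight of ten: this step lies inside that span. What to allow for on a next step of this class computed alike: 0.5 kcal/mol around the barrier at B3LYP/def2-SVP with the class's median added, as in eight of ten or more of these steps. For this step the sum is 63.2 kcal/mol and the barrier at B3LYP-D3(BJ)/def2-SVP 63.5 kcal/mol: 0.3 kcal/mol apart, within the allowance; without the median added the miss is 0.8 kcal/mol; this step is itself among the 30 steps counted. With the geometries unchanged, a better level, ωB97M-V/def2-TZVP, gives this step a barrier of 71.3 kcal/mol.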